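In the reaction `C[C:6]1=[CH:7][CH2:3][CH2:9][CH:10]=[C:11]1c1ccncc1.Cl[C:12]#[CH:5]>>C[c:6]1[cH:7][cH:3][cH:9][cH:10][c:11]1-c1ccncc1.Cl[CH:12]=[CH2:5]`, a methyl group sits on C6 and a pyridyl group on C11, neighbouring carbons of the carbocyclic ring, and chlorine sits on C12 of the alkyne, whose other carbon, C5, bears hydrogen. As drawn, from left to right, this step is a transfer of two hydrogens from a cyclohexadiene to an alkyne, drawn as one step. The ring of `C[C:6]1=[CH:7][CH2:3][CH2:9][CH:10]=[C:11]1c1ccncc1` has the double bonds C6-C7 and C10-C11, joined through the single bond C11-C6. C7 and C10 each bear one hydrogen and flank the two methylene carbons, C3 and C9, which are bonded to each other. C3 bears H3 and a second hydrogen, and C9 bears H9 and a second hydrogen. The methyl-bearing C6 is joined to C3 through C7, and the pyridyl-bearing C11 is joined to C9 through C10. In `[CH:5]#[C:12]Cl`, C5-C12 is a triple bond. H3-C3 breaks and H3-C5 forms. C9-H9 breaks and H9-C12 forms. New in `C[c:6]1[cH:7][cH:3][cH:9][cH:10][c:11]1-c1ccncc1` is the benzene ring, made up of the former ring carbons, in which C3 and C9 now bear one hydrogen each. New in `[CH2:5]=[CH:12]Cl` is the double bond C5-C12: C12 now bears chlorine and the former H9, and C5 bears the former H3 and its original hydrogen. Harmonic frequencies, geometries and energies all come from B3LYP-D3(BJ)/def2-SVP; ideal gases, 1 atm each, 298.15 K; both barriers are heights above the separated molecules; throughout this class two molecules meet at the saddle point. To the electronic barrier are added the changes in zero-point energy and thermal enthalpy and the entropy term, which is minus the temperature times the change in entropy. The correction of +7.6 kcal/mol carries this step's electronic barrier, 22.4 kcal/mol, to the barrier in free energy, 30.0 kcal/mol. +11.0 kcal/mol is the entropy term by itself: where two molecules moved and turned freely, one unit does so at the saddle point, and the rest has become vibration. Four in five corrections among 46 counted steps of this class fall between +7.1 kcal/mol and +9.1 kcal/mol; the median is +7.6 kcal/mol; the step told here lies inside that range. Add 7.6 kcal/mol to a further step's electronic barrier to estimate its barrier in free energy; of the class's counted steps at least four in five lay within the margin, 1.5 kcal/mol. Here: 30.0 kcal/mol by the sum, 30.0 kcal/mol by the calculation: 0.0 kcal/mol apart, inside the margin. B3LYP-D3(BJ)/def2-SVP puts this step's electronic barrier too low: on the same geometries ωB97M-V/def2-TZVP gives 33.2 kcal/mol.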